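`CC[C:6](=O)[N:2](C)/[CH:3]=[N:4]/C1OCCO1`

Two nitrogens flank C3, a carbon that carries one hydrogen, in `CC[C:6](=O)[N:2](C)/[CH:3]=[N:4]/C1OCCO1>>CC[C:6](=O)[N:4](C1OCCO1)/[CH:3]=[N:2]/C`. On the left, N2 bears a methyl group and the propanoyl group, whose carbonyl carbon is C6. N4 is double-bonded to C3 and bears the dioxolane ring. That ring has five members, two of them oxygens, and it is attached through the carbon between the oxygens. On the right, the propanoyl group stands on N4, and N2 is double-bonded to C3.

What has to change? C6-N4 forms and C6-N2 breaks. N2-C3 rises to a double bond and C3-N4 drops to a single bond. As drawn, from left to right, this step is a 1,3-shift of an acyl group between the two nitrogens of an amidine.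

What would one expect from these structures? The forecaster pictured N4 attacking C6 with its lone pair as the bond to N2 breaks. It reasoned that the cyclic arrangement of C6, N2, C3 and N4 would be costly to reach. It argued that the stabilisation of the amide would be largely sacrificed on the way. For the two ends of the step, the forecaster reasoned that the acyl group would rest less comfortably on N4 than on N2. It thought the two ring oxygens would draw electron density away from that nitrogen. It expected the product to lie above the reactant.

How high is the saddle point? The level is ωB97M-V/def2-TZVP//B3LYP-D3(BJ)/def2-SVP in the gas phase, the energies are given in electronic energy and a barrier is counted from the reactant at its lowest located minimum, unless something else is named. The calculation arrives at a barrier that comes to 39.0 kcal/mol in electronic energy above the reactant at its lowest located minimum at ωB97M-V/def2-TZVP//B3LYP-D3(BJ)/def2-SVP in the gas phase. The blind forecast of 31.0 kcal/mol for the barrier in electronic energy above the reactant at its lowest located minimum at ωB97M-V/def2-TZVP//B3LYP-D3(BJ)/def2-SVP in the gas phase was 8.0 kcal/mol too low.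

What do the other kinds of energy say? Zero-point energy comes first, with a barrier that comes to 37.3 kcal/mol in electronic energy with zero-point energy above the reactant at its lowest located minimum at ωB97M-V/def2-TZVP//B3LYP-D3(BJ)/def2-SVP in the gas phase. The enthalpy of activation is the difference in heat content between the saddle point and the reactant, with zero-point and thermal energy added to each electronic energy. For this quantity the step has a barrier that comes to 37.1 kcal/mol in enthalpy above the reactant at its lowest located minimum at ωB97M-V/def2-TZVP//B3LYP-D3(BJ)/def2-SVP in the gas phase. Free energy enters with a barrier that comes to 38.1 kcal/mol in free energy (harmonic, 1 atm) above the reactant at its lowest located minimum at ωB97M-V/def2-TZVP//B3LYP-D3(BJ)/def2-SVP in the gas phase. On the other standard state the step has a barrier that comes to 38.1 kcal/mol in free energy (harmonic, 1 M) above the reactant at its lowest located minimum at ωB97M-V/def2-TZVP//B3LYP-D3(BJ)/def2-SVP in the gas phase. Treating the low modes differently gives a barrier that comes to 37.7 kcal/mol in free energy (low modes after Grimme, 1 atm) above the reactant at its lowest located minimum at ωB97M-V/def2-TZVP//B3LYP-D3(BJ)/def2-SVP in the gas phase. The other standard state then gives a barrier that comes to 37.7 kcal/mol in free energy (low modes after Grimme, 1 M) above the reactant at its lowest located minimum at ωB97M-V/def2-TZVP//B3LYP-D3(BJ)/def2-SVP in the gas phase.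

What does the choice of level do? Keeping the structures of the saddle point and of the minima on both sides as B3LYP-D3(BJ)/def2-SVP gave them, the barrier in electronic energy above the reactant at its lowest located minimum in the gas phase is 37.1 kcal/mol at B3LYP-D3(BJ)/def2-SVP, 39.6 kcal/mol at B3LYP/6-31G(d), 37.6 kcal/mol at PBE0-D3(BJ)/def2-TZVP, 38.8 kcal/mol at ωB97X-D/def2-TZVP and 39.0 kcal/mol at ωB97M-V/def2-TZVP. Set against the geometry's own level, going from B3LYP-D3(BJ)/def2-SVP to B3LYP/6-31G(d)//B3LYP-D3(BJ)/def2-SVP, in electronic energy in the gas phase, raises the barrier, counted from the reactant at its lowest located minimum, by 2.5 kcal/mol. Beside this comparison stands a second: going from B3LYP-D3(BJ)/def2-SVP to PBE0-D3(BJ)/def2-TZVP//B3LYP-D3(BJ)/def2-SVP, in electronic energy in the gas phase, moves the barrier, counted from the reactant at its lowest located minimum, by 0.5 kcal/mol: the two values count as about the same. The third comparison is this step's last among the levels: going from B3LYP-D3(BJ)/def2-SVP to ωB97X-D/def2-TZVP//B3LYP-D3(BJ)/def2-SVP, in electronic energy in the gas phase, raises the barrier, counted from the reactant at its lowest located minimum, by 1.7 kcal/mol.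

Does a surrounding continuum move the barrier? Going from the gas phase to a conductor-like polarizable continuum model of acetonitrile at B3LYP-D3(BJ)/def2-SVP, in electronic energy, moves the barrier, counted from the reactant at its lowest located minimum, by 0.1 kcal/mol: the two values count as about the same. With the other model of that solvent, going from the gas phase to the SMD (solvation model based on density) continuum model of acetonitrile at B3LYP-D3(BJ)/def2-SVP, in electronic energy, moves the barrier, counted from the reactant at its lowest located minimum, by 0.1 kcal/mol: the two values count as about the same. For the second solvent, going from the gas phase to a conductor-like polarizable continuum model of toluene at B3LYP-D3(BJ)/def2-SVP, in electronic energy, moves the barrier, counted from the reactant at its lowest located minimum, by 0.1 kcal/mol: the two values count as about the same. Its other model completes the set: going from the gas phase to the SMD (solvation model based on density) continuum model of toluene at B3LYP-D3(BJ)/def2-SVP, in electronic energy, moves the barrier, counted from the reactant at its lowest located minimum, by 0.4 kcal/mol: the two values count as about the same.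

Where does the step lead? The path has a reaction energy that comes to 2.2 kcal/mol in electronic energy between the minima at the two ends of the path at B3LYP-D3(BJ)/def2-SVP in the gas phase. It also has a reaction energy that comes to 2.9 kcal/mol in electronic energy between the minima at the two ends of the path at ωB97M-V/def2-TZVP//B3LYP-D3(BJ)/def2-SVP in the gas phase. The step ends with a reaction energy that comes to 6.0 kcal/mol in electronic energy between the reactant and the product, each at its lowest located minimum at ωB97M-V/def2-TZVP//B3LYP-D3(BJ)/def2-SVP in the gas phase. The blind forecast of 3.0 kcal/mol for the reaction energy in electronic energy between the reactant and the product, each at its lowest located minimum at ωB97M-V/def2-TZVP//B3LYP-D3(BJ)/def2-SVP in the gas phase was 3.0 kcal/mol too low.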